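Question: how high is the barrier, and what does the transition state look like, when `NC(=O)CN=C=O` rearranges in a single step to `NC(=O)N1CC1=O`?

The forecaster had the two drawn structures, the bonds that change, the method and the medium. It had no energy, no length and no bond order from the calculation. The labelled reaction is `N[C:9](=O)[CH2:7][N:4]=[C:3]=O>>N[C:9](=O)[N:4]1[C:3](=O)[CH2:7]1`. In the reactant the methylene carbon C7 is bonded to the amide carbonyl carbon C9 and to the isocyanate nitrogen N4, and N4 is bonded to the isocyanate carbon C3. In the product C7, N4 and C3 make up a three-membered ring, and C9 with its amino group and its oxygen is attached to N4. Reading one structure against the other, C7-C3 forms, C9-N4 forms and C7-C9 breaks. The link between C7 and N4 is present on both sides. The reacting atoms C7, C9, N4 and C3 form a ring of four atoms at the transition state.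

From these structures the forecaster reasoned that a whole carbon-carbon single bond would have to be given up. It thought that the forming bonds would pay back only weakly at the top of the path. The small ring of the product was expected to be costly to build, and the conjugation within the isocyanate and amide units was expected to be partly sacrificed. The forecaster concluded that the step should cost energy overall and that the barrier should be very high. For the geometry the forecaster pictured a migrating carbon roughly midway between the atom it leaves and the atom it joins, and it expected both partial bonds to be stretched. The bond from C7 to C9 should then be drawn out well beyond its normal length. The bond from C7 to C3 was expected to be the somewhat longer of the two, though substantially developed. The forecaster argued that a step that costs energy should have a transition state like its product, so it guessed a late one.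

Now the calculated geometry, beginning with the forming ring bond. The optimised saddle point has C7-C3 at 1.54 Å at the transition state, which compares with C7-C3 at 1.48 Å at the product end of the path. The blind forecast of 2.10 Å for C7-C3 at the transition state was 0.56 Å too long. The bond that is given up starts from C7-C9 at 1.53 Å at the reactant end of the path, and the saddle point shows C7-C9 at 1.83 Å at the transition state. On this second distance, the forecast of 2.00 Å for C7-C9 was 0.17 Å too long. The remaining new bond appears as C9-N4 at 1.79 Å, against C9-N4 at 1.42 Å at the product end of the path.

How far has each bond come in electronic terms? A definition is needed for that: by bond order is meant the Wiberg bond order in the IAO basis, by charge the IAO charge, at B3LYP-D3(BJ)/def2-SVP. By this measure C7-C3 has covered 81% of the way to its product bond order at the transition state, while C7-C9 has covered 51% of the way to its product bond order. For the bond to nitrogen, C9-N4 has covered 44% of the way to its product bond order. At the transition state, C7-C3 is further along than C9-N4, and C7-C3 is further along than C7-C9 at the transition state. Along the whole path the sequence is this: along the path C7-C3 changes before C9-N4, and along the path C7-C9 and C9-N4 change together. Along the path the bonds change in one stage. The bond N4-C3, drawn double in the reactant and single in the product, is found as N4-C3 with a bond order of 1.37 at the transition state. Over the set of bonds, the three forming and breaking bonds have made 59% of their change in bond order on average, and the analysis yields a synchronicity of 0.81 at the transition state. As to where the saddle point lies between the two ends, the blind forecast that the transition state would be late does not hold: the saddle point is central.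

What is left is the energy. The convention comes first: energies are given in electronic energy at M06-2X/def2-TZVP//B3LYP-D3(BJ)/def2-SVP in the gas phase, unless something else is named, and a barrier is counted from the minimum at the reactant end of the path. The product end of the path gives a reaction energy in electronic energy between the minima at the two ends of the path at M06-2X/def2-TZVP//B3LYP-D3(BJ)/def2-SVP in the gas phase that comes to 29.7 kcal/mol. For the climb to the saddle point the calculation finds a barrier in electronic energy above the minimum at the reactant end of the path at M06-2X/def2-TZVP//B3LYP-D3(BJ)/def2-SVP in the gas phase that comes to 92.3 kcal/mol. The blind forecast of 60.0 kcal/mol for the barrier in electronic energy above the minimum at the reactant end of the path at M06-2X/def2-TZVP//B3LYP-D3(BJ)/def2-SVP in the gas phase was 32.3 kcal/mol too low.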